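I start with what is drawn. In `[CH2:5]=[C:2](C)/[CH:8]=[CH:6]/Cl` a methyl group sits on C2, beside the methylene end C5. A chlorine sits on C6, the other end of the four-carbon chain. In `[CH2:7]=[CH:1]C=O` an aldehyde group sits on C1, and C7 is the methylene end.

Now the bonds. C5-C7 forms. C6-C1 forms. C2-C8 rises to a double bond. C5-C2, C8-C6 and C7-C1 each drop to a single bond. That closes a ring of six atoms in the product.

How hard should this be? The forecaster expected the methyl group to help the reaction a little. It thought the chlorine would get in the way at the carbon that has to bond. It expected those two effects to roughly cancel. It guessed a barrier a little above that of a plain diene with acrolein.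

And the whole step? The forecaster reasoned that two pi bonds would become two sigma bonds. It expected the trisubstituted alkene left in the ring to help. It thought that moving the chlorine off a vinylic carbon would cost a little conjugation. It expected a strongly downhill step.

Now I need a convention. Barriers are counted from the separated molecules; unless something else is named they are given in electronic energy, in the gas phase, at ωB97M-V/def2-TZVP//B3LYP-D3(BJ)/def2-SVP. This step's numbers are for its exo transition state, which lies above the endo one.

I go to the saddle point. The calculation gives a barrier in electronic energy above the separated molecules at ωB97M-V/def2-TZVP//B3LYP-D3(BJ)/def2-SVP in the gas phase that comes to 17.4 kcal/mol. The blind forecast of 21.0 kcal/mol for the barrier in electronic energy above the separated molecules at ωB97M-V/def2-TZVP//B3LYP-D3(BJ)/def2-SVP in the gas phase lies 3.6 kcal/mol over the calculated value.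

Next I take the two sides of the step. Between them the calculation places a -46.9 kcal/mol reaction energy in electronic energy between the separate, relaxed molecules of the two sides at ωB97M-V/def2-TZVP//B3LYP-D3(BJ)/def2-SVP in the gas phase. The blind forecast of -36.0 kcal/mol for the reaction energy in electronic energy between the separate, relaxed molecules of the two sides at ωB97M-V/def2-TZVP//B3LYP-D3(BJ)/def2-SVP in the gas phase lies 10.9 kcal/mol over the calculated value.

I keep the same geometries and change the level. The barrier in electronic energy above the separated molecules in the gas phase, always with the saddle point and the minima on both sides as optimised at B3LYP-D3(BJ)/def2-SVP, comes to 9.4 kcal/mol at B3LYP-D3(BJ)/def2-SVP, 9.4 kcal/mol at B3LYP-D3(BJ)/6-31G(d), 14.6 kcal/mol at M06-2X/6-311+G(d,p) and 17.4 kcal/mol at ωB97M-V/def2-TZVP. I compare each against the level of the geometry. Going from B3LYP-D3(BJ)/def2-SVP to B3LYP-D3(BJ)/6-31G(d)//B3LYP-D3(BJ)/def2-SVP, in electronic energy in the gas phase, moves the barrier, counted from the separated molecules, by 0.0 kcal/mol, which counts as about the same. And going from B3LYP-D3(BJ)/def2-SVP to M06-2X/6-311+G(d,p)//B3LYP-D3(BJ)/def2-SVP, in electronic energy in the gas phase, raises the barrier, counted from the separated molecules, by 5.2 kcal/mol.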